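The bonds that have to be made in `COC(=O)[CH:5]=[N+:1]=[N-:4].COC[CH:3]=[S:6]>>COC[C@@H:3]1[N:4]=[N:1][C@@H:5](C(=O)OC)[S:6]1` are C5-S6 and N4-C3. No bond is lost outright: C5-N1 drops to a single bond and S6-C3 drops to a single bond. The product as drawn holds a five-membered ring of C3, N4, N1, C5 and S6, with the ester group on C5 and the methoxymethyl group on C3. The step drawn here, read from left to right, is a 1,3-dipolar cycloaddition of a diazo compound to a thiocarbonyl group.

The saddle point between these two sides and the minima on both sides were optimised at B3LYP-D3(BJ)/def2-SVP in gas phase, and every other level in this discussion is a single point on those geometries. At that saddle point the reacting atoms form a ring of five atoms, and the carbonyl group on C5 is s-trans. How high does the saddle point lie at the level of the geometry? What does each of the other levels give for this same saddle point? What becomes of the reaction energy from level to level? And how far does each single-point barrier lie from the barrier at the geometry's own level?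

What follows is electronic energy at B3LYP-D3(BJ)/def2-SVP in the gas phase wherever nothing else is named, with each barrier counted from the separated molecules. The calculation arrives at a barrier of 2.9 kcal/mol in electronic energy above the separated molecules at B3LYP-D3(BJ)/def2-SVP in the gas phase. The other levels come one functional at a time. The first of them returns a barrier of 10.3 kcal/mol in electronic energy above the separated molecules at B3LYP/def2-SVP//B3LYP-D3(BJ)/def2-SVP in the gas phase. A different functional with a different basis set brings a barrier of 4.1 kcal/mol in electronic energy above the separated molecules at PBE0-D3(BJ)/def2-TZVP//B3LYP-D3(BJ)/def2-SVP in the gas phase. Two further levels share one functional and differ in basis set. One of them gives a barrier of 7.3 kcal/mol in electronic energy above the separated molecules at ωB97X-D/def2-SVP//B3LYP-D3(BJ)/def2-SVP in the gas phase, the other a barrier of 8.6 kcal/mol in electronic energy above the separated molecules at ωB97X-D/6-311+G(d,p)//B3LYP-D3(BJ)/def2-SVP in the gas phase.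

Now the reaction energies, taken in the same order. The geometry's own level has a -26.0 kcal/mol reaction energy in electronic energy between the separate, relaxed molecules of the two sides at B3LYP-D3(BJ)/def2-SVP in the gas phase. Next stands a -18.9 kcal/mol reaction energy in electronic energy between the separate, relaxed molecules of the two sides at B3LYP/def2-SVP//B3LYP-D3(BJ)/def2-SVP in the gas phase. The single point after it has a -31.2 kcal/mol reaction energy in electronic energy between the separate, relaxed molecules of the two sides at PBE0-D3(BJ)/def2-TZVP//B3LYP-D3(BJ)/def2-SVP in the gas phase. The pair that shares a functional gives a -30.2 kcal/mol reaction energy in electronic energy between the separate, relaxed molecules of the two sides at ωB97X-D/def2-SVP//B3LYP-D3(BJ)/def2-SVP in the gas phase and a -28.9 kcal/mol reaction energy in electronic energy between the separate, relaxed molecules of the two sides at ωB97X-D/6-311+G(d,p)//B3LYP-D3(BJ)/def2-SVP in the gas phase.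

The barriers can then be set against the geometry's own level, once for each single point, and what is shown concerns these levels and this one saddle point alone. Going from B3LYP-D3(BJ)/def2-SVP to B3LYP/def2-SVP//B3LYP-D3(BJ)/def2-SVP, in electronic energy in the gas phase, raises the barrier, counted from the separated molecules, by 7.4 kcal/mol. Next in line, going from B3LYP-D3(BJ)/def2-SVP to PBE0-D3(BJ)/def2-TZVP//B3LYP-D3(BJ)/def2-SVP, in electronic energy in the gas phase, raises the barrier, counted from the separated molecules, by 1.2 kcal/mol. For the pair that shares a functional, going from B3LYP-D3(BJ)/def2-SVP to ωB97X-D/def2-SVP//B3LYP-D3(BJ)/def2-SVP, in electronic energy in the gas phase, raises the barrier, counted from the separated molecules, by 4.4 kcal/mol. Finally, going from B3LYP-D3(BJ)/def2-SVP to ωB97X-D/6-311+G(d,p)//B3LYP-D3(BJ)/def2-SVP, in electronic energy in the gas phase, raises the barrier, counted from the separated molecules, by 5.7 kcal/mol.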